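In `C/[CH:5]=[CH:2]/[CH:1]=[CH:6]/CO.N#C[C:3]#[CH:8]>>C[C@@H:5]1[CH:2]=[CH:1][C@H:6](CO)[CH:8]=[C:3]1C#N`, C5 carries a methyl group and C6 a hydroxymethyl group, and these two carbons are the ends of the diene. Each end has one hydrogen as well, and the inner diene carbons C2 and C1 have a hydrogen each and nothing else. The molecule is an open chain of six carbons with an alcohol at one end, and its double bonds lie between C5 and C2 and between C1 and C6. Its partner is cyanoacetylene, an alkyne with the triple bond between C3 and C8. C3 carries the cyano group and C8 a hydrogen. C5-C3 forms at the methyl end of the diene, and C6-C8 forms at the hydroxymethyl end. C5-C2 and C1-C6 each drop to a single bond, C2-C1 rises to a double bond, and C3-C8 drops to a double bond. The product has a new six-membered carbon ring. In it C5 and C6 each bear their group and a hydrogen, C3 bears the cyano group, and C8 bears a hydrogen. 36 reactions that we have computed ourselves make up a card (the numbers of one class's reactions, counted together) of this reaction's class: each is, as drawn, a Diels-Alder reaction with an alkyne as the dienophile; they all pair cyanoacetylene or dicyanoacetylene with a cyclopentadiene or a furan that bears one group, or with a 1,3-butadiene that bears one or two groups; they have 10 to 11 non-hydrogen atoms in all. A barrier counts from the separated molecules; all energies are electronic, at ωB97M-V/def2-TZVP//B3LYP-D3(BJ)/def2-SVP in the gas phase. From 15.7 kcal/mol to 22.2 kcal/mol run the middle eight tenths of the card's barriers; the median of all is 17.5 kcal/mol. As an estimate for a member left out, the median of the others has a mean absolute error of 2.0 kcal/mol; for 64% of the members it lies within two kcal/mol. Without this reaction in the count the card's median, its estimate, is 17.4 kcal/mol. The barrier that the calculation finds for this reaction is 18.3 kcal/mol. Among the card's barriers this one lies inside the span that holds eight of ten. The estimate came out 0.9 kcal/mol too low, a miss smaller than the card's mean error of 2.0 kcal/mol. The two forming bonds go by length on the card: the shorter of each reaction with the shorter ones, the longer with the longer; at the saddle point, the card has the shorter forming bond (C6-C8 here) between 1.97 Å and 2.21 Å in eight of ten reactions and estimates 2.07 Å; calculated: 2.03 Å; the card has the longer forming bond (C5-C3 here) between 2.37 Å and 2.76 Å in eight of ten reactions and estimates 2.50 Å; calculated: 2.65 Å.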